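`C[C:4]1([C-:2]=[NH2+:9])C(=O)N[CH2:8]1`

Two bonds carry this rearrangement: C8-C2 forms and C8-C4 breaks. The whole change, with labels, is `C[C:4]1([C-:2]=[NH2+:9])C(=O)N[CH2:8]1>>C[C:4]1=[C:2]([NH2:9])[CH2:8]NC1=O`.

Start with the reactant, `C[C:4]1([C-:2]=[NH2+:9])C(=O)N[CH2:8]1`. It is a four-membered lactam. C4 is a ring carbon that bears a methyl group, the ring carbonyl carbon, the ring methylene C8, and, outside the ring, the carbon C2. C2 is drawn with a negative formal charge and a double bond to N9, which carries two hydrogens and the positive formal charge. In the product, `C[C:4]1=[C:2]([NH2:9])[CH2:8]NC1=O`, the methylene C8 has left C4 and sits on C2. C2 has thereby entered the ring, so the lactam now has five members. As drawn, C2-C4 rises to a double bond, and C2-N9 drops to a single bond, leaving a plain amino group on C2 and no formal charges anywhere.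

So C8 moves from one carbon to its neighbour. The reacting atoms C8, C4 and C2 form a ring of three atoms at the transition state.

That leaves several things open. How high is the climb? Where on the way does the top lie? How does the loss of the old bond at C8 stand against the making of the new one at each point? Does the shift pass through a resting place?

Two conventions come ahead of the numbers. On the energies, what follows is electronic energy at B3LYP-D3(BJ)/def2-SVP in the gas phase wherever nothing else is named, with each barrier counted from the minimum at the reactant end of the path. On the bonding, the bond orders are of Wiberg's kind, in the IAO basis and the charges are IAO charges.

Now follow the path from the reactant end, and watch the two distances from C8. Near the start of the stretch the thing to look at is how C8 stands between its old partner and its new one: 1% into the stretch of the path in which the bonds change, the electronic energy at B3LYP-D3(BJ)/def2-SVP in the gas phase stands at 13.7 kcal/mol above the minimum at the reactant end of the path; C8-C2 is 2.28 Å long (bond order 0.07), C8-C4 is 1.61 Å long (0.90).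

Next comes the top of the path. As for its position, the transition state lies at 42% of the stretch of the path in which the bonds change, and judged by how far the bond changes have come, the transition state is early. The climb to it comes out as a 29.1 kcal/mol barrier in electronic energy above the minimum at the reactant end of the path at B3LYP-D3(BJ)/def2-SVP in the gas phase. A single-point energy on the same geometries yields a 30.3 kcal/mol barrier in electronic energy above the minimum at the reactant end of the path at ωB97M-V/def2-TZVP//B3LYP-D3(BJ)/def2-SVP in the gas phase.

What about the pace of the two bonds at C8? In the calculation, C8-C4 reaches half of its change at 46% of the stretch of the path in which the bonds change, while C8-C2 reaches half of its change at 53% of that stretch. On the question of a resting place, the path has a single stage.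

Past the top, look again at the same two distances from C8, now with the five-membered ring taking form: 76% into the stretch of the path in which the bonds change, the electronic energy at B3LYP-D3(BJ)/def2-SVP in the gas phase stands at 7.8 kcal/mol above the minimum at the reactant end of the path; C8-C2 is 1.81 Å long (bond order 0.78), C8-C4 is 2.15 Å long (0.12).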